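`O=[C:1]1[CH2:5][C@H:6](c2ccncc2)[O:9]1>>O=[C:1]=[O:9].c1cc([CH:6]=[CH2:5])ccn1`

`O=[C:1]1[CH2:5][C@@H:6](c2ccccc2F)[O:9]1>>O=[C:1]=[O:9].Fc1ccccc1[CH:6]=[CH2:5]`

Each of the two reactions drawn here, read from left to right, is a loss of carbon dioxide from a beta-lactone ([2+2] cycloreversion to an alkene).

Same core in both: each reactant is a beta-lactone, a four-membered ring of three carbons and one oxygen, with an exocyclic carbonyl oxygen on one ring carbon. Round the ring: carbonyl carbon C1, methylene C5, then C6 with one hydrogen and the substituent, then ring oxygen O9, and back to C1. Two ring bonds break, C1-C5 and C6-O9, the same pair in both reactions. No new bond joins atoms that were apart. C5-C6 rises to a double bond. O9-C1 rises to a double bond. What differs is one group, and it sits directly on C6, an atom that loses its bond to O9. In the 4-pyridyl member it is a pyridine ring joined through the carbon para to the ring nitrogen. In the 2-fluorophenyl member it is a benzene ring with a fluorine on the ortho carbon, next to the carbon bonded to C6. Products: carbon dioxide, built from C1, its carbonyl oxygen and O9, comes out of both. The alkene holds C5 and C6 as its vinyl unit: a vinylpyridine for the 4-pyridyl member, a fluorostyrene for the 2-fluorophenyl member.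

Both kinds of energy are computed on one set of geometries, optimised at B3LYP-D3(BJ)/def2-SVP, with the harmonic frequencies from there; a gap is called only where it is larger than 1.0 kcal/mol; the level B3LYP-D3(BJ)/def2-SVP and the gas phase apply to every barrier here; the zero of both barriers is the reactant at its lowest located minimum; the free energies are for 298.15 K, each molecule taken as an ideal gas at 1 atm.

In electronic energy the barrier is 35.2 kcal/mol for the 4-pyridyl member and 32.9 kcal/mol for the 2-fluorophenyl member, a gap of 2.3 kcal/mol with the 2-fluorophenyl member as the lower.

For the 4-pyridyl member the barrier in free energy is 32.1 kcal/mol, for the 2-fluorophenyl member it is 30.0 kcal/mol: the 2-fluorophenyl member has the lower barrier, by 2.1 kcal/mol.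

With the change of the kind of energy the 4-pyridyl member's barrier moves by -3.1 kcal/mol and the 2-fluorophenyl member's by -2.9 kcal/mol; taken as the 2-fluorophenyl member's barrier less the 4-pyridyl member's, the gap is -2.3 kcal/mol in electronic energy and -2.1 kcal/mol in free energy, a move of 0.2 kcal/mol.

Taking the counted pairs of the class together, 196 pairs of 106 reactions, a gap moves by 0.3 kcal/mol in the median where a barrier moves by 3.1 kcal/mol (sizes alone), and by 0.7 kcal/mol or less in eight pairs of ten; among the 151 pairs with a called gap in electronic energy the order is the same in free energy for 142, the other way round for none and too close to call for 9; this pair is among those counted.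

Turning to a further pair of the class, the gap in electronic energy carries over to free energy as it is, within 0.7 kcal/mol in eight cases of ten; a single barrier is another matter: its median move, 3.1 kcal/mol, is at least twice the gap's, 0.3 kcal/mol; these numbers leave aside how near the harmonic treatment comes to the truth.

For this pair the gap's move is 0.2 kcal/mol: within the 0.7 kcal/mol that covers eight cases of ten; the pair's order holds: the 2-fluorophenyl member has the lower barrier in electronic energy and in free energy.

How often such an estimate holds was counted on some computed cases of the class; for further cases it may hold less often.

On the same geometries the more reliable ωB97M-V/def2-TZVP gives electronic barriers of 42.0 kcal/mol for the 4-pyridyl member and 40.0 kcal/mol for the 2-fluorophenyl member.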